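The two molecules are a furan that bears a methoxy group beside the ring oxygen, and nitroethene, an alkene with a nitro group on one of its carbons: `CO[c:9]1o[cH:3][cH:8][cH:5]1.O=[N+]([O-])[CH:4]=[CH2:1]>>CO[C@@:9]12O[C@@H:3]([CH:8]=[CH:5]1)[CH2:1][C@@H:4]2[N+](=O)[O-]`. In the drawing two carbon-carbon bonds form, C9-C4 and C3-C1, and the product is an oxygen-bridged bicycle. The reacting atoms make up a ring of six atoms at the transition state, which is exo. In the computed path, at the reactant end of the path the two partners lie side by side in one complex.

Bond by bond, the Wiberg order (IAO basis, at B3LYP-D3(BJ)/def2-SVP) at the reactant end of the path, then at the transition state, then at the product end: C9-C4 0.01, 0.11, 0.86; C3-C1 0.03, 0.56, 0.96; C5-C8 1.26, 1.53, 1.92; C9-C5 1.50, 1.26, 0.96; C8-C3 1.63, 1.24, 0.99; C4-C1 1.88, 1.36, 1.01. C3-C1 joins the unsubstituted furan carbon next to the ring oxygen to the methylene end of the alkene, and C9-C4 joins the methoxy-bearing carbon to the nitro-bearing carbon; among the bonds that form or break the one furthest along at the transition state is C3-C1, which forms, at 57% of its change in bond order; the one least far along is C9-C4, which forms, at 12%. Over the bonds that form or break (C9-C4 and C3-C1), and not over those that only change their order, the synchronicity at the transition state comes to 0.34; at 1 all of them would have gone through the same share of their change in bond order.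

In e, and once more in the order reactant end of the path, transition state, product end, the labelled atoms bear these IAO charges, at B3LYP-D3(BJ)/def2-SVP: C9 0.37, 0.44, 0.40; C5 -0.27, -0.22, -0.16; C8 -0.19, -0.14, -0.15; C3 -0.02, 0.04, 0.09; C4 -0.10, -0.20, -0.10; C1 -0.23, -0.25, -0.27. C4 is the alkene carbon that carries the nitro group, with C1 as its neighbour in the drawing and C9 as its new partner in the product; C4 is more negative at the transition state than at either end of the path: by 0.10 e than at the reactant end, by 0.10 e than at the product end. Taken together, the labelled atoms bear more charge, whatever its sign, at the transition state than at either end of the path. The Wiberg orders of an atom's own changing bonds, summed at the reactant end of the path, then at the transition state, then at the product end: C4 (C9-C4 and C4-C1): 1.89, 1.47, 1.87, with its lowest value at the transition state. Lowest at the transition state, by 0.10 or more against both ends, in 95, neither lowest nor highest by that much in 5, highest in 0: that is how the sum of the orders of an atom's changing bonds stands in every 100 labelled atoms, in the steps computed for this set as this one was, that have two or more such bonds and are more negative at the transition state than at either end of the path; C4 is among the 95 with the lowest sum at the transition state. For the approach of the methoxyfuran and the nitroalkene to this exo transition state the calculation gives a barrier of 11.3 kcal/mol in electronic energy above the separated molecules at ωB97M-V/def2-TZVP//B3LYP-D3(BJ)/def2-SVP in the gas phase.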